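`O=[N+]([O-])c1cccc([C:3]([CH:5]=[C:10]=[O:4])=[O:9])c1.C[C:8]#[C:1]C`

A meta-nitrophenyl ring on the carbonyl carbon C3 and a methyl group on each alkyne carbon are the groups that stand at the reacting atoms in `O=[N+]([O-])c1cccc([C:3]([CH:5]=[C:10]=[O:4])=[O:9])c1.C[C:8]#[C:1]C>>C[c:8]1[o:9][c:3](-c2cccc([N+](=O)[O-])c2)[cH:5][c:10](=[O:4])[c:1]1C`. As drawn, from left to right, this step is a [4+2] cycloaddition of an alpha-oxoketene with an alkyne to a 4H-pyran-4-one. The oxoketene `[O:4]=[C:10]=[CH:5][C:3](=[O:9])c1cccc([N+](=O)[O-])c1` contains a chain of four atoms that take part: O9 is the carbonyl oxygen on C3, C3 is joined by a single bond to C5, and C5 is doubly bonded to the ketene carbon C10. C5 carries the one hydrogen of that chain. C10 has two neighbours, C5 and O4, and a double bond to each. C3 carries the aryl ring, whose nitro group stands meta to the ring carbon bonded to C3, with a formal positive charge on nitrogen and a formal negative charge on one oxygen. The alkyne `C[C:8]#[C:1]C` has C8 and C1 joined by a triple bond, and each of these carbons bears one methyl group, so the two ends carry the same group as drawn and the labels alone tell them apart. Two bonds form between the molecules: O9-C8 joins the carbonyl oxygen to one alkyne carbon, and C10-C1 joins the ketene carbon to the other. Within the oxoketene chain, O9-C3 drops to a single bond, C3-C5 rises to a double bond and C5-C10 drops to a single bond. C8-C1 is a double bond in the product, where the alkyne has a triple bond. The product `C[c:8]1[o:9][c:3](-c2cccc([N+](=O)[O-])c2)[cH:5][c:10](=[O:4])[c:1]1C` has a new six-membered ring, in which O9 now bears C3 and C8, and C10 bears C1 and keeps O4 as its carbonyl oxygen. Electronic energies in the gas phase, barriers from the separated molecules; both levels on geometries from B3LYP-D3(BJ)/def2-SVP. This step's barrier is 21.3 kcal/mol at M06-2X/def2-TZVP and 20.3 kcal/mol at ωB97M-V/def2-TZVP: it moves by -1.0 kcal/mol. Among the 47 steps of its class computed alike the median move is -0.8 kcal/mol; between -1.6 kcal/mol and -0.2 kcal/mol lie eight of ten: this step lies inside that span. What to allow for on a next step of this class computed alike: 0.8 kcal/mol around the barrier at M06-2X/def2-TZVP with the class's median added, as in eight of ten or more of these steps. Held against this step: the sum, 20.5 kcal/mol, lies 0.2 kcal/mol from the barrier at ωB97M-V/def2-TZVP, 20.3 kcal/mol: inside the allowance.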